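Groups at the reacting atoms, read off the drawing: `O=[C:6]([CH:8]=[N+:3]=[N-:9])[CH2:7]Cc1cc(F)cc(F)c1>>[N:9]#[N:3].O=[C:6]=[CH:8][CH2:7]Cc1cc(F)cc(F)c1`. The step drawn here, read from left to right, is a Wolff rearrangement.

Left side, one molecule: `[N-:9]=[N+:3]=[CH:8][C:6](=O)[CH2:7]Cc1cc(F)cc(F)c1`, a diazo ketone. C6 is its carbonyl carbon, double-bonded to oxygen, with no hydrogen on it; its two carbon neighbours are C7 and C8. C8 is the diazo carbon. It carries one hydrogen and a double bond to N3, which bears the formal plus charge, and N3 has a double bond to the terminal N9, which bears the formal minus charge. C7 is a methylene carbon. Its other neighbour is a second methylene, and that one links to a benzene ring with a fluorine on both meta positions.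

Right side, two molecules. One is `[N:9]#[N:3]`, the neutral nitrogen molecule, made of N3 and N9 alone, with a triple bond between them as drawn. The other is the ketene `O=[C:6]=[CH:8][CH2:7]Cc1cc(F)cc(F)c1`, which has no formal charges. In it, C6 has just two neighbours, the oxygen and C8, with a double bond to each. C8 is bonded to C6, C7 and one hydrogen.

Now the bond changes. C7-C8 is the new bond: C7 passes from C6 to C8, taking the chain and its ring along. C7-C6 is gone. C8-N3 is gone too, which is what releases the nitrogen molecule. C6-C8, drawn single on the left, rises to a double bond.

Reaction energies are differences between the separate, relaxed molecules of the two sides; the two levels differ in how the energy is computed, not in the structures: the geometries are those of B3LYP-D3(BJ)/def2-SVP; the energies are electronic, in the gas phase. This step's reaction energy is -30.4 kcal/mol at M06-2X/def2-TZVP and -31.8 kcal/mol at ωB97M-V/def2-TZVP: the reaction energy shifts by -1.4 kcal/mol. Over 110 counted steps of this class, the median shift is -1.4 kcal/mol and eight of ten fall between -1.6 kcal/mol and -1.2 kcal/mol; this step, one of those counted, lies inside that span. For a further step of this class, take 1.4 kcal/mol off its reaction energy at M06-2X/def2-TZVP to estimate the one at ωB97M-V/def2-TZVP, with a margin of 0.2 kcal/mol (how far that span reaches from its median); such a margin covers the move from one level to the other and says nothing of the error left at the second. On this step -30.4 kcal/mol less 1.4 kcal/mol gives -31.8 kcal/mol, which is the value computed at ωB97M-V/def2-TZVP to the tenth.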